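Let us start with what is drawn. The diene is `Br[c:5]1[cH:4][cH:7][cH:9]o1`, a five-membered ring with one oxygen, and the bromine stands on C5, one of its two carbons next to that oxygen; C9, the other, bears only hydrogen. The partner is `CC(=O)/[CH:1]=[CH:6]/Cl`: the acetyl group stands on C1 and the chlorine on C6. C5-C6 forms and C9-C1 forms, and the product `CC(=O)[C@@H:1]1[C@@H:6](Cl)[C@:5]2(Br)[CH:4]=[CH:7][C@H:9]1O2` has an oxygen bridge between C5 and C9. The reacting atoms make a ring of six at the saddle point, endo, with the enone s-cis.

What would one expect from the structures alone? The forecaster reasoned that the ring oxygen's diene gives up some stabilisation of its own when it reacts, and that the bridged product would be worth little for it. It reasoned that the bromine would pull electron density out of the diene and slow the step. The acetyl group was expected to help, while the chlorine was thought to take part of that help back. The forecaster concluded that the barrier would stay clear of the easy range and that the step would release only a little energy.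

Now we need an energy, and a convention for it: the level is ωB97M-V/def2-TZVP//B3LYP-D3(BJ)/def2-SVP in the gas phase and the energies are given in electronic energy, unless something else is named; a barrier is counted from the separated molecules. For the saddle point we get a barrier in electronic energy above the separated molecules at ωB97M-V/def2-TZVP//B3LYP-D3(BJ)/def2-SVP in the gas phase that comes to 20.1 kcal/mol. On the height of the climb, the blind forecast of 23.0 kcal/mol for the barrier in electronic energy above the separated molecules at ωB97M-V/def2-TZVP//B3LYP-D3(BJ)/def2-SVP in the gas phase came out 2.9 kcal/mol too high. Across the step, the two sides are separated by a -14.8 kcal/mol reaction energy in electronic energy between the separate, relaxed molecules of the two sides at ωB97M-V/def2-TZVP//B3LYP-D3(BJ)/def2-SVP in the gas phase. The blind forecast of -10.0 kcal/mol for the reaction energy in electronic energy between the separate, relaxed molecules of the two sides at ωB97M-V/def2-TZVP//B3LYP-D3(BJ)/def2-SVP in the gas phase came out 4.8 kcal/mol too high.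

That was the bare electronic number, and we can walk through the kinds of energy. Zero-point energy is the vibrational energy that a molecule keeps even in its lowest state. With it, going from electronic energy to electronic energy with zero-point energy at B3LYP-D3(BJ)/def2-SVP in the gas phase moves the barrier, counted from the separated molecules, by 0.9 kcal/mol, which counts as about the same. For the enthalpy, going from electronic energy to enthalpy at B3LYP-D3(BJ)/def2-SVP in the gas phase moves the barrier, counted from the separated molecules, by 0.4 kcal/mol, which counts as about the same. The free energy is another matter: we find a barrier in free energy (harmonic, 1 atm) above the separated molecules at ωB97M-V/def2-TZVP//B3LYP-D3(BJ)/def2-SVP in the gas phase that comes to 34.7 kcal/mol. Treating the low modes after Grimme leads to a barrier in free energy (low modes after Grimme, 1 atm) above the separated molecules at ωB97M-V/def2-TZVP//B3LYP-D3(BJ)/def2-SVP in the gas phase that comes to 35.3 kcal/mol. Changing the standard state of the harmonic value leaves a barrier in free energy (harmonic, 1 M) above the separated molecules at ωB97M-V/def2-TZVP//B3LYP-D3(BJ)/def2-SVP in the gas phase that comes to 32.8 kcal/mol.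

Then the question from where we count. The two partners form a complex, and from that zero the same saddle point shows a barrier in electronic energy above the complex of the two partners at ωB97M-V/def2-TZVP//B3LYP-D3(BJ)/def2-SVP in the gas phase that comes to 25.5 kcal/mol. At the level of the geometry, counted from the complex of the two partners the barrier in electronic energy at B3LYP-D3(BJ)/def2-SVP in the gas phase is 7.4 kcal/mol higher than counted from the separated molecules. One caution: in a basis of this size each partner borrows the other's basis functions once the two are close, which lowers the complex and the transition state by a few kcal/mol against the separated molecules (basis-set superposition).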